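`COC[C:8]#[N+:2][N-:4][C:1](C)=[C:7](C)[CH3:3]`

The bonds at issue are H3-C3 and H3-C8, in the step `COC[C:8]#[N+:2][N-:4][C:1](C)=[C:7](C)[CH3:3]>>COC/[CH:8]=[N:2]/[N:4]=[C:1](/C)[C:7](C)=[CH2:3]`. The step drawn here, read from left to right, is a [1,6] shift of hydrogen from a methyl group, cis to the dipole on the far carbon of the vinyl group, to the nitrile carbon of an N-vinyl nitrile imine, giving an azine. This shift is one of two rival steps of this nitrile imine, and this calculation does not show it to beat the other, ring closure to a 4H-pyrazole. On the left stands one open-chain molecule with a formal positive charge on N2 and a formal negative charge on N4. Its triple bond N2-C8 ends at C8, which carries a methoxymethyl group and no hydrogen. Its carbon-carbon double bond joins C1, which carries one methyl group, to C7, which carries two. One of those two methyl groups has C3 as its carbon, and H3 is one of the three hydrogens on C3. The chain C3, C7, C1, N4, N2, C8 counts six atoms, with H3 bound at one end on the left and at the other end on the right. On the right stands one open-chain molecule, an isomer of the reactant, with no formal charges. The new bond is H3-C8, and the bond that is lost is H3-C3. C3 is a methylene end in the product, with two hydrogens. C3-C7 rises to a double bond, C7-C1 drops to a single bond and C1-N4 rises to a double bond. N2-C8 is drawn as a double bond where the reactant has a triple bond. Throughout this class one molecule becomes another; everything here is at B3LYP-D3(BJ)/def2-SVP in the gas phase, the geometries and harmonic frequencies too; the two reaction energies told here are taken between the reactant and the product, each at its lowest located minimum, as the product side's energy less the reactant side's. This step's reaction energy is -17.5 kcal/mol in electronic energy and -17.0 kcal/mol with zero-point energy: a correction of +0.5 kcal/mol. Every vibration keeps some energy even at absolute zero, its zero-point energy, and the correction is the change of that energy; no molecule is gained or lost here, so the correction reflects stiffer or softer vibrations, not more or fewer of them. Taking every class together, over 17,607 computed steps in which one molecule becomes another, none larger than 26 non-hydrogen atoms, the middle one of the corrections is 0.0 kcal/mol; four in five stay between -0.9 kcal/mol and +1.9 kcal/mol; without a class to go by, the rule by the count of molecules gives the estimate: the electronic reaction energy itself, with a margin of 1.9 kcal/mol. Counting this class alone, 99 steps give a median correction of +0.7 kcal/mol, four in five between +0.3 kcal/mol and +1.0 kcal/mol; this step's own correction lies inside that range. Knowing the class sharpens the estimate: add 0.7 kcal/mol to the electronic reaction energy of a further step to reach the one with zero-point energy, margin 0.4 kcal/mol, and at least four in five of the counted corrections lie that near the median; such a margin covers the correction alone and says nothing of how accurate either reaction energy is; the class's margin, 0.4 kcal/mol, is more than half of its median correction's 0.7 kcal/mol: the class's rule tells the sign of the correction rather than its size. On this step the rule by the count of molecules adds nothing: -17.5 kcal/mol against -17.0 kcal/mol computed, 0.5 kcal/mol apart, inside the count's margin of 1.9 kcal/mol. The class's rule, worked likewise: -17.5 kcal/mol plus 0.7 kcal/mol gives -16.8 kcal/mol, and that lies 0.2 kcal/mol from the computed -17.0 kcal/mol, inside the class's margin of 0.4 kcal/mol; on this step the class's rule is the closer of the two.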